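The forecaster could see the two drawn structures, the list of bonds that change, and the level and medium that were asked for. It could see no energy, no optimised geometry and no bond order. The starting material is `CN(C#N)C(=O)O`, the product `C/N=C(\O)OC#N`, and with labels the step reads `C[N:4]([C:1]#N)[C:8](O)=[O:2]>>C/[N:4]=[C:8](\O)[O:2][C:1]#N`.

What the drawings say is plain enough. The cyano group sits on N4 through its carbon C1. In the product that same carbon sits on O2, which was the carbonyl oxygen. So N4-C1 breaks and C1-O2 forms. Between the two ends lies C8, which also carries the hydroxyl group. N4-C8 rises to a double bond, and C8-O2 drops to a single bond. The reacting atoms N4, C8, O2 and C1 close a ring of four atoms at the transition state, with C1 passing from one end of the chain to the other.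

From this the forecaster reasoned that a four-centre shift should be costly, because the migrating carbon would have to bond partly to both ends at once with poor overlap. It thought that the cyano group should migrate comparatively well, since its in-plane pi system could take up density from the departing nitrogen and hand it on to the oxygen (a premise that has the flow backwards, as the oxygen donates a lone pair and the nitrogen leaves with the bonding pair). Against that, the forecaster argued that the bond to be broken should be strong and tied into the carbonyl group, and that the product should lie above the starting material. On the geometry, it expected both partial bonds to be stretched at the saddle point, and it expected N4-C1 to be the longer of the two. The transition state was guessed to be central.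

Now to the optimised saddle point, starting with the bond to oxygen. The calculation has C1-O2 measuring 1.51 Å at the transition state, against C1-O2 measuring 1.30 Å at the product end of the path. The blind forecast of 1.85 Å for C1-O2 at the transition state came out 0.34 Å too long. The bond to nitrogen starts with N4-C1 measuring 1.35 Å at the reactant end of the path, and at the top of the path the structure shows N4-C1 measuring 1.72 Å at the transition state. For this second distance, the forecast of 1.90 Å for N4-C1 came out 0.18 Å too long.

How far along the path does the saddle point stand? A word on the measures comes in here: the bond orders are of Wiberg's kind, in the IAO basis and the charges are IAO charges, at B3LYP-D3(BJ)/def2-SVP. By these measures C1-O2 stands at 65% of its change in bond order at the transition state, and N4-C1 stands at 53% of its change in bond order. The two bonds of the backbone show an N4-C8 bond order of 1.50 and a C8-O2 bond order of 1.14. On average the two forming and breaking bonds stand at 59% of their change in bond order. On the position of the transition state, the blind forecast that the transition state would be central holds: the saddle point is central. As to the course of the path, the path runs in one stage.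

That leaves the energies, and their convention is this: energies are given in electronic energy at ωB97M-V/def2-TZVP//B3LYP-D3(BJ)/def2-SVP in the gas phase, unless something else is named, and a barrier is counted from the minimum at the reactant end of the path. Between its two ends the step has a reaction energy in electronic energy between the minima at the two ends of the path at ωB97M-V/def2-TZVP//B3LYP-D3(BJ)/def2-SVP in the gas phase that comes to 32.6 kcal/mol. Two other functionals were tried on the same structures. One returns a barrier in electronic energy above the minimum at the reactant end of the path at B3LYP-D3(BJ)/def2-SVP in the gas phase that comes to 64.0 kcal/mol. The other returns a barrier in electronic energy above the minimum at the reactant end of the path at M06-2X/def2-TZVP//B3LYP-D3(BJ)/def2-SVP in the gas phase that comes to 64.1 kcal/mol. The reference method finds a barrier in electronic energy above the minimum at the reactant end of the path at ωB97M-V/def2-TZVP//B3LYP-D3(BJ)/def2-SVP in the gas phase that comes to 62.8 kcal/mol. Concerning the height of the climb, the blind forecast of 39.0 kcal/mol for the barrier in electronic energy above the minimum at the reactant end of the path at ωB97M-V/def2-TZVP//B3LYP-D3(BJ)/def2-SVP in the gas phase came out 23.8 kcal/mol too low.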